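Question: in the reaction below, which bonds change between which atoms, and how high is the barrier of the step?

On the left of `C1COC([C:9]#[N+:5][N-:3][CH:4]=[CH2:8])O1>>C1COC([C:9]2=[N:5][N:3]=[CH:4][CH2:8]2)O1`, C9 carries a dioxolane ring, bonded through the ring carbon that stands between the two oxygens, and N3 carries a vinyl group made up of C4 and C8. The step drawn here, read from left to right, is a 1,5-electrocyclisation of an N-vinyl nitrile imine.

The reactant holds an open chain of five reacting atoms, running C9, N5, N3, C4, C8. C9 is triply bonded to N5 and bears no hydrogen; its one further substituent is the dioxolane ring. N5 carries the formal positive charge and N3 the formal negative charge, and neither nitrogen bears a hydrogen. C4 bears one hydrogen and is doubly bonded to C8, a methylene end with two hydrogens. The two ends of the chain, C9 and C8, are unbonded in the reactant. The dioxolane ring stands outside the change: its atoms keep their bonds on both sides of the arrow.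

C9-C8 forms, and it is the one new bond of the step. C4-C8 drops to a single bond, and N3-C4 rises to a double bond. C9-N5, triple as drawn on the left, is double as drawn on the right. What is new in the product `[CH:4]1=[N:3][N:5]=[C:9](C2OCCO2)[CH2:8]1` is a five-membered ring of three carbons and two adjacent nitrogens, with no formal charges; C8 is a ring methylene bonded to C9 and C4, C4 keeps its hydrogen, and C9 bears the dioxolane ring.

Both barriers are electronic energies in the gas phase, counted from the reactant at its lowest located minimum, on geometries from B3LYP-D3(BJ)/def2-SVP. This step's barrier reads 17.0 kcal/mol at B3LYP-D3(BJ)/def2-SVP and 13.8 kcal/mol at ωB97M-V/def2-TZVP, a move by -3.2 kcal/mol. Of its class 100 steps are computed alike: for them that move has a median of -3.4 kcal/mol, and eight of ten lie between -4.6 kcal/mol and -2.9 kcal/mol: this step lies inside that span. The barrier at B3LYP-D3(BJ)/def2-SVP with the class's median added came within 1.2 kcal/mol of the barrier at ωB97M-V/def2-TZVP in eight of ten or more of these steps: allow for as much on a next step of the class. This step's own sum, 13.6 kcal/mol, misses its barrier at ωB97M-V/def2-TZVP by 0.2 kcal/mol: within the allowance; taken as it is, the barrier at B3LYP-D3(BJ)/def2-SVP misses that at ωB97M-V/def2-TZVP by 3.2 kcal/mol; this step is one of the 100 steps counted.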